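`C=C/[CH:9]=[N+:7](\C)[CH2-:6].COC(=O)C[C:4]#[CH:5]>>C=C[C@@H:9]1[N:7](C)[CH2:6][CH:5]=[C:4]1CC(=O)OC`

`C/[N+:7]([CH2-:6])=[CH:9]\C.COC(=O)C[C:4]#[CH:5]>>COC(=O)C[C:4]1=[CH:5][CH2:6][N:7](C)[C@H:9]1C`

Taken from left to right as drawn, the one reaction is a 1,3-dipolar cycloaddition of an azomethine ylide to an alkyne and so is the other.

The vinyl member and the methyl member share one partner on the left-hand side: the alkyne with its terminal triple bond C4-C5, where C4 carries a methylene link to a methyl ester. They also share the ylide frame on that side: C9 is double-bonded to N7, N7 bears a positive formal charge and a methyl group, and the methylene carbon C6 on N7 bears a negative formal charge. On the right-hand side of each reaction stands a single molecule, a five-membered ring of N7, C6, C5, C4 and C9, with no formal charges. Two bonds form, C9-C4 and C6-C5, and these close the ring. No bond is gone. C9-N7 drops to a single bond, and C4-C5 drops to a double bond. The one changed group is the substituent on C9: a vinyl group in the vinyl member, a methyl group in the methyl member. On the left-hand side it stands on C9, an end of the double bond to N7. On the right-hand side it stands on the same atom, a ring carbon bonded to N7 and C4, so it sits directly on an atom whose bonds change.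

Right-hand side less left-hand side, taken between the separate, relaxed molecules of the two sides: that is either member's reaction energy; two reaction energies within 1.0 kcal/mol of each other are too close to call; otherwise the more negative one is named as the lower; only the kind of energy changes; level and medium stay B3LYP-D3(BJ)/def2-SVP and the gas phase; the structures of reactants and products were optimised once, at B3LYP-D3(BJ)/def2-SVP, and their harmonic frequencies come from that level too; in the zero-point-corrected energy each molecule's electronic energy is raised by the zero-point energy of its harmonic vibrations. Taken in electronic energy, the reaction energy is -80.4 kcal/mol in the vinyl member's case and -91.8 kcal/mol in the methyl member's; the difference comes to 11.4 kcal/mol, and the lower value belongs to the methyl member. In the zero-point-corrected energy the reaction energy of the vinyl member is -75.3 kcal/mol and that of the methyl member -85.7 kcal/mol: the methyl member is lower in reaction energy by 10.4 kcal/mol. The methyl member's reaction energy less the vinyl member's equals the energy of an exchange on paper, in which the methyl member's reaction runs forwards and the vinyl member's backwards. On going from electronic energy to the zero-point-corrected energy the reaction energy of the vinyl member shifts by +5.1 kcal/mol, the one of the methyl member by +6.1 kcal/mol: the difference goes from -11.4 kcal/mol to -10.4 kcal/mol, a change of 1.0 kcal/mol. In this class, where 545 pairs of 374 reactions are counted, by size, reaction energies shift by 4.8 kcal/mol in the median and differences change by 0.3 kcal/mol; eight in ten differences change by no more than 0.7 kcal/mol; a lower member can be named in electronic energy in 468 pairs: in the zero-point-corrected energy the same member is lower in 458, the other in none, and the call is too close in 10; this pair is part of that count. If the pair is a new one of this class, take the difference as it stands in electronic energy and use that value in the zero-point-corrected energy: eight pairs out of ten stay within 0.7 kcal/mol; the lower member stays the lower in 458 of 468 pairs that can be ranked; one reaction energy alone shifts by 4.8 kcal/mol in the median, at least double the 0.3 kcal/mol of a difference; the counts compare one setting with the other and give no verdict on the harmonic treatment. For this pair the rule is off by 1.0 kcal/mol, a miss outside the 0.7 kcal/mol that covers eight pairs in ten; and the methyl member keeps the lower reaction energy from electronic energy to the zero-point-corrected energy.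

How often such an estimate holds was counted on some computed cases of the class; for further cases it may hold less often.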